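`COc1cccc(CC[S@@H+:8][SiH2-:2])c1>>COc1cccc(CC[S:8][SiH3:2])c1`

`Fc1ccc(CC[S@@H+:8][SiH2-:2])cc1>>Fc1ccc(CC[S:8][SiH3:2])cc1`

The two reactions drawn here belong to one class: read from left to right, each is a shift of a hydrogen from sulfur to silicon in the Lewis adduct of a silylene with a single thiol molecule, the second half of the insertion into the S-H bond, computed in the gas phase.

The single change between the two structures is the substituent on the benzene ring: the 3-methoxyphenyl member carries a methoxy group at the meta position, and the 4-fluorophenyl member carries a fluorine atom at the para position, both counted from the ring carbon that holds the side chain. Everything else in the drawings is the same. From that ring carbon, a chain of two methylene groups runs to S8. In each reactant, S8 bears a positive formal charge and holds that chain, H8 and Si2, while Si2 bears a negative formal charge and carries two hydrogens of its own. In both reactions the Si2-H8 bond forms and the S8-H8 bond breaks, so H8 passes from sulfur to silicon in the same step. Neither changed group sits on an atom that gains or loses a bond, or on a neighbour of one: each stands out on the ring, beyond the chain. The product of each member is a neutral sulfide: S8 holds the chain and Si2, and Si2 carries three hydrogens, the former H8 among them.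

Both kinds of energy rest on the geometries computed at B3LYP-D3(BJ)/def2-SVP, and the harmonic frequencies are computed there too; either member's barrier starts from the reactant at its lowest located minimum; the numbers compared are barriers at B3LYP-D3(BJ)/def2-SVP in the gas phase; no lower barrier is named where the two lie within 1.0 kcal/mol; for the free energies every molecule counts as an ideal gas at 1 atm and 298.15 K.

In electronic energy one finds a barrier of 16.1 kcal/mol for the 3-methoxyphenyl member and of 17.5 kcal/mol for the 4-fluorophenyl member: the two lie 1.4 kcal/mol apart, and the 3-methoxyphenyl member has the lower barrier.

In free energy, the 3-methoxyphenyl member has a barrier of 14.3 kcal/mol and the 4-fluorophenyl member one of 14.8 kcal/mol: the two lie 0.5 kcal/mol apart, too close to call.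

With the change of the kind of energy the 3-methoxyphenyl member's barrier moves by -1.8 kcal/mol and the 4-fluorophenyl member's by -2.7 kcal/mol; the 4-fluorophenyl member's barrier less the 3-methoxyphenyl member's makes a gap of +1.4 kcal/mol before the change and of +0.5 kcal/mol after, a move of 0.9 kcal/mol.

Taking the counted pairs of the class together, 123 pairs of 117 reactions, barriers move by 2.3 kcal/mol in the median, gaps by 0.4 kcal/mol, each taken without its sign; in eight of ten pairs the gap moves by 0.9 kcal/mol at most; taken over the 50 pairs whose gap is called in electronic energy: the same order in free energy in 41, the other order in none, too close to call in 9; the class's count takes in this pair too.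

As for a further pair of this class, the estimate of the gap in free energy is the gap in electronic energy, to within 0.9 kcal/mol in eight cases of ten; a barrier by itself moves by 2.3 kcal/mol in the median, at least twice as far as a gap (0.4 kcal/mol); the 0.9 kcal/mol comes from the spread of the gaps' moves and says nothing of the error of the harmonic treatment.

This pair's gap moves by 0.9 kcal/mol, within the allowance of 0.9 kcal/mol; the order of the two is called in electronic energy and too close to call in free energy.

How often such an estimate holds was counted on some computed cases of the class; for further cases it may hold less often.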